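Which bonds have to be made and broken in this reaction, `[CH:3]#[N+:1][CH2-:4].C/[CH:7]=[N:9]/c1ccccc1>>C[C@H:7]1[CH:3]=[N:1][CH2:4][N:9]1c1ccccc1`? As drawn, from left to right, this step is a 1,3-dipolar cycloaddition of a nitrile ylide to an imine. You make two new bonds, C3-C7 and C4-N9, and you break none outright. What does each molecule bring? In the ylide, C3 carries one hydrogen and a triple bond to N1, which bears the positive charge; N1 is also bonded to C4, a methylene end with the negative charge. In the imine, C7 carries a methyl group and one hydrogen and is double-bonded to N9, and N9 bears a phenyl ring. C7-N9 drops to a single bond. And what do you get? You get a neutral five-membered ring of C3, N1, C4, N9 and C7, with a double bond from C3 to N1. C4 is now a methylene between N1 and N9, and C7, bonded to C3, is a stereocentre as drawn.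

Both barriers are electronic energies in the gas phase, counted from the separated molecules, on geometries from B3LYP-D3(BJ)/def2-SVP. This step's barrier is 2.3 kcal/mol at B3LYP-D3(BJ)/def2-SVP and 4.2 kcal/mol at B3LYP-D3(BJ)/def2-TZVP: it moves by +1.9 kcal/mol. Over 30 steps of the class, computed alike, that change has a median of +1.7 kcal/mol; its middle eight tenths run from +1.3 kcal/mol to +2.7 kcal/mol: this step lies inside that span. To estimate the barrier at B3LYP-D3(BJ)/def2-TZVP of a next step computed alike, take its barrier at B3LYP-D3(BJ)/def2-SVP, add the median of the class and keep 1.0 kcal/mol as allowance; eight of ten or more of the counted steps lay inside. With nothing added this step's barrier at B3LYP-D3(BJ)/def2-SVP lies 1.9 kcal/mol from the one at B3LYP-D3(BJ)/def2-TZVP; the class's median brings it to 4.0 kcal/mol, which is 0.2 kcal/mol off: within the allowance. This step belongs to the 30 steps counted.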